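What happens when peracetic acid meets propene, and how high is the barrier for that step?

Begin with the groups on the reacting atoms, as drawn in `C[CH:1]=[CH2:2].C[C:9](=[O:6])[O:7][OH:4]>>C[C@@H:1]1[CH2:2][O:4]1.C[C:9]([OH:6])=[O:7]`. In propene, `[CH2:2]=[CH:1]C`, C1 carries the methyl group and one hydrogen, C2 is the methylene end, and C2-C1 is the double bond. In peracetic acid, `C[C:9](=[O:6])[O:7][OH:4]`, C9 carries a methyl group, the carbonyl oxygen O6 and the peroxy oxygen O7. O7 is bonded to O4, and O4 bears the hydrogen H4.

Now look at the right-hand side and ask where each of these atoms has ended up. The product `C[C@@H:1]1[CH2:2][O:4]1` is a three-membered ring of two carbons and one oxygen. Its oxygen is O4, the outer atom of the peroxy group, and its carbons are C1 and C2, with the methyl group still on C1. The other product, `C[C:9](=[O:7])[OH:6]`, is acetic acid, and its two oxygens have swapped roles: O7 is now the carbonyl oxygen, and O6 bears the former H4.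

Let us do the bookkeeping atom by atom. At O4, the bonds O4-O7 and O4-H4 break, while C2-O4 and C1-O4 form. H4-O6 forms on the carbonyl oxygen of the acid. Around C9, O7-C9 rises to a double bond and C9-O6 drops to a single bond. In the new ring, C2-C1 drops to a single bond. Read as a whole, peracetic acid hands O4 to the double bond of propene and keeps H4. Three bonds form, two break and three further bonds change order, all in the same step. That step runs through one saddle point between the complex of the two partners and the products.

No structure was relaxed in a solvent: each number there rests on single points at the gas-phase geometries and is set against the gas phase; energies are electronic, at B3LYP-D3(BJ)/def2-SVP, the barrier counted from the complex of the two partners; 0.5 kcal/mol or less counts as about the same. The calculation finds a barrier of 19.5 kcal/mol in the gas phase. The conductor-like model lowers the barrier by 3.8 kcal/mol in acetonitrile and lowers it by 2.0 kcal/mol in toluene. SMD lowers the barrier by 2.7 kcal/mol in acetonitrile and lowers it by 1.4 kcal/mol in toluene. The two continuum models part most for acetonitrile: SMD gives a barrier 1.1 kcal/mol higher than the conductor-like model. Charges are IAO charges. The named atoms are the alkene carbons C1 and C2, the peroxy oxygens O4 and O7, the carbonyl carbon C9 with its oxygen O6, and the peroxy hydrogen H4, and at them C2-O4, C1-O4 and H4-O6 form, O4-H4 and O4-O7 break, O7-C9 rises to a double bond, and C2-C1 and C9-O6 each drop to a single bond. Signs aside, the named atoms bear about as much charge at the transition state as at the reactant end of the path. Of every 100 steps computed alike whose named atoms bear about as much charge, signs aside, at the transition state, acetonitrile in the conductor-like model lowers the barrier in 51, leaves it about the same in 33 and raises it in 16: this step is one of the 51 with the lower barrier; in SMD acetonitrile lowers this step's barrier.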